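`COC(=O)[N-:8][N+:5](C)=[CH2:1].Clc1cccc([C:3]#[CH:2])c1>>COC(=O)[N:8]1[N:5](C)[CH2:1][CH:2]=[C:3]1c1cccc(Cl)c1`

`COC(=O)[N-:8][N+:5](C)=[CH2:1].N#CC[C:3]#[CH:2]>>COC(=O)[N:8]1[N:5](C)[CH2:1][CH:2]=[C:3]1CC#N`

One class holds both reactions shown: taken from left to right as drawn, either one is a 1,3-dipolar cycloaddition of an azomethine imine to an alkyne.

Both reactions have the same partner on the left-hand side: the azomethine imine, a chain of the three atoms N8, N5 and C1. N8 carries a formal negative charge and a methoxycarbonyl group. N5 carries a formal positive charge and a methyl group. C1 is a methylene end, double-bonded to N5. The other molecule on the left-hand side is a terminal alkyne, with a hydrogen on C2 and a triple bond between C2 and C3.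

The right-hand side of each reaction is one molecule, a five-membered ring of N8, N5, C1, C2 and C3. Two bonds are new on that side, in both members: C1-C2 and N8-C3. C1-N5 drops to a single bond. C2-C3, triple on the left-hand side, is a double bond on the right-hand side. The formal charges on N8 and N5 are gone.

The one group that is changed sits directly on C3, an atom whose bonds change, on both sides of each reaction. In the 3-chlorophenyl member a benzene ring is attached to C3 through a ring carbon, and the chlorine stands on that ring at the meta position. In the cyanomethyl member a methylene carbon is attached to C3, and the cyano group stands on that methylene, one atom away from C3.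

Structures are not part of the comparison: reactants and products are those optimised at B3LYP-D3(BJ)/def2-SVP for both levels; both reaction energies are defined alike: the difference between the separate, relaxed molecules of the two sides, with the left-hand side subtracted; lower means further towards the negative; at 1.0 kcal/mol or less apart, two reaction energies are too close to call; the four reaction energies are electronic energies, computed for the gas phase.

At B3LYP-D3(BJ)/def2-SVP the 3-chlorophenyl member shows a reaction energy of -66.4 kcal/mol, the cyanomethyl member one of -72.5 kcal/mol; the difference comes to 6.1 kcal/mol, and the lower value belongs to the cyanomethyl member.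

At B3LYP-D3(BJ)/def2-TZVP the reaction energy of the 3-chlorophenyl member is -57.3 kcal/mol and that of the cyanomethyl member -63.4 kcal/mol: a difference of 6.1 kcal/mol, and the cyanomethyl member lies lower.

Subtracting the 3-chlorophenyl member's reaction energy from the cyanomethyl member's gives the energy of a formal exchange: the cyanomethyl member's reaction forwards, the 3-chlorophenyl member's backwards.

As the level changes, the 3-chlorophenyl member's reaction energy shifts by +9.1 kcal/mol, the cyanomethyl member's by +9.1 kcal/mol; the difference is -6.1 kcal/mol both times: unchanged to the tenth.

In this class, where 263 pairs of 257 reactions are counted, signs aside, the median is 9.1 kcal/mol for a reaction energy's shift and 0.4 kcal/mol for a difference's change, and 0.8 kcal/mol bounds the change in eight pairs out of ten; 197 pairs can be ranked at B3LYP-D3(BJ)/def2-SVP, and at B3LYP-D3(BJ)/def2-TZVP the ranking is unchanged in 189, reversed in none and lost, as too close, in 8; the pairs counted for the class include this pair.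

For a pair of the class that was not counted, the difference at B3LYP-D3(BJ)/def2-SVP is kept as the estimate at B3LYP-D3(BJ)/def2-TZVP, with 0.8 kcal/mol either way covering eight cases out of ten; of the 197 ranked pairs the ranking survives in 189; single reaction energies are shifted at least twice as much, 9.1 kcal/mol against 0.4 kcal/mol in the median; the counts compare one setting with the other and give no verdict on either level.

In this pair the difference is the same to the tenth at both settings, within the rule's 0.8 kcal/mol; at B3LYP-D3(BJ)/def2-SVP as at B3LYP-D3(BJ)/def2-TZVP, the lower reaction energy belongs to the cyanomethyl member.

How often such an estimate holds was counted on some computed cases of the class; for further cases it may hold less often.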